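`O=[c:8]1[o:2][n:4][c:9](-[c:6]2ccc(C3CC3)cc2)[o:1]1>>O=[C:8]=[O:2].c1c[c:6]([N:4]=[C:9]=[O:1])ccc1C1CC1`

`O=[N+]([O-])c1ccc(-c2cc[c:6](-[c:9]3[n:4][o:2][c:8](=O)[o:1]3)cc2)cc1>>O=[C:8]=[O:2].O=[N+]([O-])c1ccc(-c2cc[c:6]([N:4]=[C:9]=[O:1])cc2)cc1`

Read from left to right, both reactions drawn here are of one class: each is a loss of carbon dioxide from a dioxazolone to an isocyanate (the Lossen type).

The cyclopropyl member and the 4-nitrophenyl member start from the same five-membered ring, and its atoms carry the same labels in both. Going round the ring, C8 is bonded to O2, O2 to N4, N4 to C9, C9 to O1, and O1 back to C8. C8 also carries a carbonyl oxygen outside the ring, and N4 and C9 share the ring's double bond. C9 holds a benzene ring through C6.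

The bond changes are the same in both reactions. C6-C9 breaks and C6-N4 forms, which hands the benzene ring from carbon to nitrogen. N4-O2 breaks and C8-O1 breaks, so the five-membered ring comes apart. C9-O1 rises to a double bond, and O2-C8 rises to a double bond.

The one thing changed is the group on the benzene ring, on the carbon opposite C6. The cyclopropyl member has a three-membered carbon ring there. The 4-nitrophenyl member has a second benzene ring there, with a nitro group on its carbon opposite the link. The carbon holding this group is neither a reacting atom nor next to one.

Each reaction gives two products. One is carbon dioxide, made of C8, O2 and the carbonyl oxygen. The other is an isocyanate in which N4 links C6 to C9 and O1 is bonded to C9, with the cyclopropyl or 4-nitrophenyl group in its place on the benzene ring.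

For either member a barrier is the height above the reactant at its lowest located minimum; the numbers compared are electronic energies at B3LYP-D3(BJ)/def2-SVP; a gap is called only where it is larger than 1.0 kcal/mol; the energies in both media rest on the geometries optimised in the gas phase.

In the gas phase the calculation gives 41.9 kcal/mol for the cyclopropyl member and 42.3 kcal/mol for the 4-nitrophenyl member; with 0.4 kcal/mol between the two, the barriers are too close to call.

For the cyclopropyl member the barrier in a conductor-like polarizable continuum model of acetonitrile is 40.4 kcal/mol, for the 4-nitrophenyl member it is 41.7 kcal/mol; the gap is 1.3 kcal/mol, and the lower barrier is the cyclopropyl member's.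

The barriers move by -1.5 kcal/mol for the cyclopropyl member and by -0.6 kcal/mol for the 4-nitrophenyl member between the gas phase and the conductor-like model of acetonitrile; taken as the 4-nitrophenyl member's barrier less the cyclopropyl member's, the gap is +0.4 kcal/mol in the gas phase and +1.3 kcal/mol in the conductor-like model of acetonitrile, a move of 0.9 kcal/mol.

Among 269 counted pairs that 190 reactions of the class form, the sizes of the moves have these medians: 0.7 kcal/mol for a barrier, 0.4 kcal/mol for a gap; for eight of ten gaps the move is 0.9 kcal/mol or less; 63 of the pairs have a gap that is called in the gas phase: in the conductor-like model of acetonitrile the order is kept in 51 of these, turned round in none and too close to call in 12; this pair is one of those counted.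

Turning to a further pair of the class, the gap in the conductor-like model of acetonitrile is usually found within 0.9 kcal/mol of the gap in the gas phase; against a gap's 0.4 kcal/mol, a barrier's own median move is 0.7 kcal/mol: more, but not twice as much; what is counted is how the change of medium carries through a pair, not the error of the continuum model.

Here the gap moves by 0.9 kcal/mol and so lies within the 0.9 kcal/mol that eight of ten keep; in the gas phase the two are too close to call; in the conductor-like model of acetonitrile the cyclopropyl member has the lower barrier.

How often such an estimate holds was counted on some computed cases of the class; for further cases it may hold less often.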